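Two molecules stand at the start of all four paths: `CC(=O)/[CH:7]=[N+:3](\C)[CH2-:9]` and `C/[CH:5]=[CH:1]\OC(F)(F)F`. Each path joins C7 and C9 of the one to C1 and C5 of the other, and in each C1-C5 and C7-N3 drop to single bonds. What differs, then? Path 3 and path 4 form C7-C1 and C9-C5, with the trifluoromethoxy carbon meeting the carbon that bears the acetyl group. Path 2 and path 1 form C7-C5 and C9-C1, with the methyl-bearing carbon meeting it instead. Within each pair the new bonds are the same and the name differs: path 3 is endo and path 4 exo, path 2 exo and path 1 endo. The products are `CC(=O)[C@@H]1[C@H](OC(F)(F)F)[C@H](C)CN1C` from path 3, `CC(=O)[C@H]1[C@H](OC(F)(F)F)[C@H](C)CN1C` from path 4, `CC(=O)[C@H]1[C@H](C)[C@H](OC(F)(F)F)CN1C` from path 2 and `CC(=O)[C@@H]1[C@H](C)[C@H](OC(F)(F)F)CN1C` from path 1. Each product is drawn with a ring of five atoms.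

Two things have to be known for each path. How far have the new bonds come at the transition state, and how high is the barrier? A measure comes first. By bond order is meant the Wiberg bond order in the IAO basis, at B3LYP-D3(BJ)/def2-SVP. The energies need a convention as well: unless something else is named, an energy here is an electronic energy at ωB97M-V/def2-TZVP on geometries from B3LYP-D3(BJ)/def2-SVP in the gas phase and a barrier is counted from the separated molecules.

Start with path 3. The optimised structure has lengths of 2.42 Å for C7-C1 and 2.26 Å for C9-C5 at the transition state of path 3, and on average the two forming bonds stand at 31% of their change in bond order. How even is the bond making? The answer is a synchronicity of 0.87 at the transition state of path 3. Path 3 has a barrier of 6.6 kcal/mol in electronic energy above the separated molecules at ωB97M-V/def2-TZVP//B3LYP-D3(BJ)/def2-SVP in the gas phase on path 3.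

Its exo partner comes next, with the same bonds under another name. The saddle point of path 4 shows lengths of 2.45 Å for C7-C1 and 2.26 Å for C9-C5 at the transition state of path 4, and on average the two forming bonds stand at 29% of their change in bond order. Alongside stands a synchronicity of 0.85 at the transition state of path 4. Path 4 has a barrier of 5.0 kcal/mol in electronic energy above the separated molecules at ωB97M-V/def2-TZVP//B3LYP-D3(BJ)/def2-SVP in the gas phase on path 4.

Now the other pairing of atoms. Path 2 shows lengths of 2.46 Å for C7-C5 and 2.24 Å for C9-C1 at the transition state of path 2, and on average the two forming bonds stand at 31% of their change in bond order. Alongside stands a synchronicity of 0.86 at the transition state of path 2. Path 2 has a barrier of 5.5 kcal/mol in electronic energy above the separated molecules at ωB97M-V/def2-TZVP//B3LYP-D3(BJ)/def2-SVP in the gas phase on path 2.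

That leaves path 1, with lengths of 2.52 Å for C7-C5 and 2.21 Å for C9-C1 at the transition state of path 1, and on average the two forming bonds stand at 30% of their change in bond order. Alongside stands a synchronicity of 0.84 at the transition state of path 1. Path 1 has a barrier of 6.1 kcal/mol in electronic energy above the separated molecules at ωB97M-V/def2-TZVP//B3LYP-D3(BJ)/def2-SVP in the gas phase on path 1.

Can the four barriers be told apart? The series spans a range of 1.6 kcal/mol between the lowest and the highest value of the barrier in electronic energy above the separated molecules at ωB97M-V/def2-TZVP//B3LYP-D3(BJ)/def2-SVP in the gas phase in the series. The barrier in electronic energy above the separated molecules at ωB97M-V/def2-TZVP//B3LYP-D3(BJ)/def2-SVP in the gas phase of path 2 and that of path 4 lie 0.5 kcal/mol apart, which counts as about the same. Path 4 and path 2 lie too close to name a winner. What of the two endo paths? The barrier in electronic energy above the separated molecules at ωB97M-V/def2-TZVP//B3LYP-D3(BJ)/def2-SVP in the gas phase on path 3, 6.6 kcal/mol, and that on path 1, 6.1 kcal/mol, are about the same. And path 1 beside path 4? The barrier in electronic energy above the separated molecules at ωB97M-V/def2-TZVP//B3LYP-D3(BJ)/def2-SVP in the gas phase on path 1, 6.1 kcal/mol, is higher than that on path 4, 5.0 kcal/mol.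

What do the four transition states look like side by side? As for their position, the transition state is early in all four paths. Are the two new bonds equally long at each saddle point? C7-C1 at the transition state of path 3, 2.42 Å, is longer than C9-C5, 2.26 Å, and C7-C1 at the transition state of path 4, 2.45 Å, is longer than C9-C5, 2.26 Å. The other pairing of atoms needs the same check. C7-C5 at the transition state of path 2, 2.46 Å, is longer than C9-C1, 2.24 Å, and C7-C5 at the transition state of path 1, 2.52 Å, is longer than C9-C1, 2.21 Å.

One quantity remains open: what does each whole reaction release? Here the calculation ranks the paths, in rising order of the reaction energy in electronic energy between the separate, relaxed molecules of the two sides at ωB97M-V/def2-TZVP//B3LYP-D3(BJ)/def2-SVP in the gas phase: path 4, -61.5 kcal/mol, and path 1, -61.3 kcal/mol, and path 2, -61.3 kcal/mol, about the same; path 3, -59.9 kcal/mol.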